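`C/[N:7]=[CH:4]/[O:6][c:9]1ccc(-c2ccccc2)cn1`

C9-N7 has to form and C9-O6 has to break in `C/[N:7]=[CH:4]/[O:6][c:9]1ccc(-c2ccccc2)cn1>>C[N:7]([CH:4]=[O:6])[c:9]1ccc(-c2ccccc2)cn1`. C9 is the ring carbon next to the ring nitrogen, and the phenyl group stands on the ring atom opposite it. On the left, O6 joins that carbon to C4, which carries one hydrogen and a double bond to N7, and N7 bears a methyl group. On the right, the ring sits on N7, and C4 has become a formyl carbon. In the same step, O6-C4 rises to a double bond and C4-N7 drops to a single bond. As drawn, from left to right, this step is a Chapman rearrangement.

So the ring travels from oxygen to nitrogen across C4. How high is the saddle point on that journey, and is "the barrier" one number or several? The level is ωB97M-V/def2-TZVP//B3LYP-D3(BJ)/def2-SVP in the gas phase and the energies are given in electronic energy, unless something else is named; a barrier is counted from the reactant at its lowest located minimum. On that footing the step has a barrier of 39.7 kcal/mol in electronic energy above the reactant at its lowest located minimum at ωB97M-V/def2-TZVP//B3LYP-D3(BJ)/def2-SVP in the gas phase.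

What happens once the zero-point energy of the vibrations enters? The step now shows a barrier of 38.2 kcal/mol in electronic energy with zero-point energy above the reactant at its lowest located minimum at ωB97M-V/def2-TZVP//B3LYP-D3(BJ)/def2-SVP in the gas phase.

The enthalpy of activation is the enthalpy of the saddle point minus that of the reactant, which is the electronic energy difference with zero-point energy, thermal energy and the pressure-volume work included. For this rearrangement the calculation finds a barrier of 38.1 kcal/mol in enthalpy above the reactant at its lowest located minimum at ωB97M-V/def2-TZVP//B3LYP-D3(BJ)/def2-SVP in the gas phase.

Free energy is the next kind to place. The saddle point carries a barrier of 38.5 kcal/mol in free energy (harmonic, 1 atm) above the reactant at its lowest located minimum at ωB97M-V/def2-TZVP//B3LYP-D3(BJ)/def2-SVP in the gas phase.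

How does the treatment of the low modes bear on that value? The step here has a barrier of 38.3 kcal/mol in free energy (low modes after Grimme, 1 atm) above the reactant at its lowest located minimum at ωB97M-V/def2-TZVP//B3LYP-D3(BJ)/def2-SVP in the gas phase.

And what does the choice of standard state do? Here the step carries a barrier of 38.5 kcal/mol in free energy (harmonic, 1 M) above the reactant at its lowest located minimum at ωB97M-V/def2-TZVP//B3LYP-D3(BJ)/def2-SVP in the gas phase, beside a barrier of 38.3 kcal/mol in free energy (low modes after Grimme, 1 M) above the reactant at its lowest located minimum at ωB97M-V/def2-TZVP//B3LYP-D3(BJ)/def2-SVP in the gas phase.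

Does the number stay put when the energies are recomputed on the same geometries? Keeping the structures of the saddle point and of the minima on both sides as B3LYP-D3(BJ)/def2-SVP gave them, the barrier in electronic energy above the reactant at its lowest located minimum in the gas phase is 39.9 kcal/mol at B3LYP-D3(BJ)/def2-SVP, 40.6 kcal/mol at B3LYP/6-31G(d), 38.0 kcal/mol at PBE0-D3(BJ)/def2-TZVP and 39.7 kcal/mol at ωB97M-V/def2-TZVP.

Each of these can also be set against the level that produced the geometries. In electronic energy in the gas phase, the change from B3LYP-D3(BJ)/def2-SVP to B3LYP/6-31G(d)//B3LYP-D3(BJ)/def2-SVP moves the barrier, counted from the reactant at its lowest located minimum, by 0.7 kcal/mol, which counts as about the same. Likewise, in electronic energy in the gas phase, the change from B3LYP-D3(BJ)/def2-SVP to PBE0-D3(BJ)/def2-TZVP//B3LYP-D3(BJ)/def2-SVP lowers the barrier, counted from the reactant at its lowest located minimum, by 2.0 kcal/mol.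

What remains is the medium, with a continuum placed around the same structures. How far does each model carry the barrier, and in which direction? Going from the gas phase to a conductor-like polarizable continuum model of toluene at B3LYP-D3(BJ)/def2-SVP, in electronic energy, lowers the barrier, counted from the reactant at its lowest located minimum, by 1.3 kcal/mol. Next, going from the gas phase to the SMD (solvation model based on density) continuum model of toluene at B3LYP-D3(BJ)/def2-SVP, in electronic energy, lowers the barrier, counted from the reactant at its lowest located minimum, by 1.8 kcal/mol. Then, going from the gas phase to a conductor-like polarizable continuum model of acetonitrile at B3LYP-D3(BJ)/def2-SVP, in electronic energy, lowers the barrier, counted from the reactant at its lowest located minimum, by 2.5 kcal/mol. Finally, going from the gas phase to the SMD (solvation model based on density) continuum model of acetonitrile at B3LYP-D3(BJ)/def2-SVP, in electronic energy, lowers the barrier, counted from the reactant at its lowest located minimum, by 3.1 kcal/mol.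

Where does the step lead? The step has a reaction energy of -21.7 kcal/mol in electronic energy between the minima at the two ends of the path at ωB97M-V/def2-TZVP//B3LYP-D3(BJ)/def2-SVP in the gas phase. The path shows a reaction energy of -23.9 kcal/mol in electronic energy between the minima at the two ends of the path at B3LYP-D3(BJ)/def2-SVP in the gas phase.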